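The reactant `C[C@@:8]1(c2ccc(C#N)cc2)[CH2:7][CH:6]=[N:3]1` is a four-membered ring that holds one nitrogen atom. C8, the ring carbon bonded to N3, carries a methyl group and a phenyl ring with a cyano group in the para position. C7 is a methylene group between C8 and C6, and C6 bears one hydrogen and is doubly bonded to N3. The step as drawn is `C[C@@:8]1(c2ccc(C#N)cc2)[CH2:7][CH:6]=[N:3]1>>C/[C:8](c1ccc(C#N)cc1)=[N:3]\[CH:6]=[CH2:7]`. As drawn, from left to right, this step is a four-electron ring opening of a 1-azetine. Of the ring bonds, C7-C8 breaks. C7-C6 rises to a double bond, N3-C8 rises to a double bond, and C6-N3 drops to a single bond. The methyl and aryl groups stay on C8, which is a stereocentre in the reactant and is no longer one in the product.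

How high is the barrier of this change? From which starting point is it counted, what do other levels of theory make of the same structures, and where does the step end in energy? Throughout, energies are given in electronic energy at ωB97M-V/def2-TZVP//B3LYP-D3(BJ)/def2-SVP in the gas phase, unless something else is named, and a barrier is counted from the reactant at its lowest located minimum. For this step the calculation finds a 36.4 kcal/mol barrier in electronic energy above the reactant at its lowest located minimum at ωB97M-V/def2-TZVP//B3LYP-D3(BJ)/def2-SVP in the gas phase.

Only one molecule takes part, so there are no separated partners to count from. The path itself begins at a minimum, and that minimum is a starting point of its own. The same saddle point carries a 36.3 kcal/mol barrier in electronic energy above the minimum at the reactant end of the path at ωB97M-V/def2-TZVP//B3LYP-D3(BJ)/def2-SVP in the gas phase.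

The next question concerns the level of theory. With the saddle point and the minima on both sides kept as optimised at B3LYP-D3(BJ)/def2-SVP, the barrier in electronic energy above the reactant at its lowest located minimum in the gas phase comes to 31.1 kcal/mol at B3LYP-D3(BJ)/def2-SVP, 35.8 kcal/mol at M06-2X/6-311+G(d,p), 38.0 kcal/mol at ωB97X-D/def2-SVP and 36.4 kcal/mol at ωB97M-V/def2-TZVP. Read as a shift, going from B3LYP-D3(BJ)/def2-SVP to M06-2X/6-311+G(d,p)//B3LYP-D3(BJ)/def2-SVP, in electronic energy in the gas phase, raises the barrier, counted from the reactant at its lowest located minimum, by 4.7 kcal/mol. In the same way, going from B3LYP-D3(BJ)/def2-SVP to ωB97X-D/def2-SVP//B3LYP-D3(BJ)/def2-SVP, in electronic energy in the gas phase, raises the barrier, counted from the reactant at its lowest located minimum, by 6.9 kcal/mol.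

The step leads to `[CH2:7]=[CH:6]/[N:3]=[C:8](\C)c1ccc(C#N)cc1`, an open chain in which N3 joins C8 to C6. Where does this product lie in energy? The step has a reaction energy of -4.7 kcal/mol in electronic energy between the minima at the two ends of the path at ωB97M-V/def2-TZVP//B3LYP-D3(BJ)/def2-SVP in the gas phase. The calculation also has a reaction energy of -10.9 kcal/mol in electronic energy between the minima at the two ends of the path at B3LYP-D3(BJ)/def2-SVP in the gas phase.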